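Start with what is drawn. In `N#C[C:1]([CH2:3][O:6][CH:4]=[CH2:8])=[CH2:5]` the cyano group sits on C1, the middle carbon of the allyl part, and C1 carries a methylene end, C5, on one side and the methylene C3 on the other. C3 is bonded to the ether oxygen O6, which in turn carries an unsubstituted vinyl group, C4 and C8. Six atoms take part. O6-C3 breaks and C8-C5 forms. The product `N#C[C:1](=[CH2:3])[CH2:5][CH2:8][CH:4]=[O:6]` is an aldehyde that still has its cyano group on an alkene carbon. In the calculation the six reacting atoms form a chair-shaped ring at the saddle point.

The forecaster reasoned that the cyano group would stay conjugated with a double bond on both sides and should therefore hardly tip the balance between the two sides. It reasoned that trading an ether bond and a carbon-carbon double bond for a carbon-carbon single bond and a carbonyl group should be a clear gain. For the barrier, the forecaster assumed the usual value of an unsubstituted allyl vinyl ether. It thought that the cyano group on the central allyl carbon could take up some density in the transition state and should bring that value down.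

Now the energies, with one convention: what follows is electronic energy at M06-2X/def2-TZVP on geometries from B3LYP-D3(BJ)/def2-SVP in the gas phase wherever nothing else is named, with each barrier counted from the reactant at its lowest located minimum. At this level the calculation gives a barrier of 31.1 kcal/mol. On the height of the climb, the forecast of 27.0 kcal/mol for the barrier came out 4.1 kcal/mol too low. On the energy balance, the blind forecast of -18.0 kcal/mol for the reaction energy between the separate, relaxed molecules of the two sides at M06-2X/def2-TZVP came out 1.9 kcal/mol too low, which counts as a hit.

That barrier is one of several numbers for this saddle point. Zero-point energy is the vibrational energy that a molecule keeps even at absolute zero. Going from electronic energy to electronic energy with zero-point energy lowers the barrier by 1.1 kcal/mol. Enthalpy adds the thermal energy of motion at the working temperature. Going from electronic energy to enthalpy lowers the barrier by 1.6 kcal/mol. Free energy brings in the entropy as well, here with every vibration treated as a harmonic oscillator. Going from electronic energy to free energy (harmonic, 1 atm) moves the barrier by 0.0 kcal/mol, which counts as about the same.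

The starting point is a choice too. The path from the saddle point back toward the reactant ends in a minimum of its own, and counting from there the calculation gives a barrier of 27.6 kcal/mol in electronic energy above the minimum at the reactant end of the path at M06-2X/def2-TZVP//B3LYP-D3(BJ)/def2-SVP in the gas phase.

The level of theory is the third choice. On one and the same geometry, the same saddle point gives a barrier in electronic energy above the reactant at its lowest located minimum of 27.0 kcal/mol at B3LYP-D3(BJ)/def2-SVP, 32.6 kcal/mol at M06-2X/def2-SVP, 28.3 kcal/mol at PBE0-D3(BJ)/def2-SVP, 32.2 kcal/mol at ωB97X-D/def2-SVP and 31.1 kcal/mol at M06-2X/def2-TZVP.

Last, the soft vibrations and the standard state. In the treatment after Grimme the entropy of each vibration is a blend of a harmonic oscillator's and a free rotor's, and the softer the vibration, the more of the rotor goes into it. With that treatment the calculation gives a barrier of 30.8 kcal/mol in free energy (low modes after Grimme, 1 M) above the reactant at its lowest located minimum at M06-2X/def2-TZVP//B3LYP-D3(BJ)/def2-SVP in the gas phase.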